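Which bonds have to be made and broken in `CC[C:3]#[N+:7][O-:9].COC[C:2]#[C:1]C>>CC[c:3]1[n:7][o:9][c:2](COC)[c:1]1C`? Two bonds form, C3-C1 and O9-C2, and the drawing marks none as broken. C3, N7 and O9 come from `CC[C:3]#[N+:7][O-:9]`, while C1 and C2 are the carbons of the triple bond in `C[C:1]#[C:2]COC`. The reacting atoms form a ring of five atoms at the transition state. In the product, `CC[c:3]1[n:7][o:9][c:2](COC)[c:1]1C`, the pairs N7-O9, C3-N7 and C1-C2 all stay joined as links of that ring. What can a drawing leave open? It says which atoms end up joined, and it says nothing about how high the path climbs or how the two new bonds share the work.

The same two bonds form in all six members. The partner `CC[C:3]#[N+:7][O-:9]` is common to all of them, with its ethyl group on C3, and C1 carries a methyl group throughout. What has to be checked next is what differs, and where. The one varied place is the group on C2, the carbon that takes up O9. Sorted by the atom bound directly to C2, the partners fall into four kinds. Carbon stands there in the methoxymethyl partner `C[C:1]#[C:2]COC`, the ethyl partner `C[C:1]#[C:2]CC` and the hydroxymethyl partner `C[C:1]#[C:2]CO`. Oxygen stands there in the methoxy partner `C[C:1]#[C:2]OC`, sulfur in the methylthio partner `C[C:1]#[C:2]SC`, and bromine in the bromo partner `C[C:1]#[C:2]Br`. In the methoxymethyl and hydroxymethyl groups, an oxygen sits on the carbon attached to C2.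

Three questions are open. How high is the climb for each member? Does any other quantity change along with it? How evenly do the two new bonds come in?

The first question needs a convention: unless the sentence names something else, read every energy as electronic energy at ωB97M-V/def2-TZVP on geometries from B3LYP-D3(BJ)/def2-SVP in the gas phase and every barrier as measured from the separated molecules. Set side by side in the calculation, the barrier in electronic energy above the separated molecules at ωB97M-V/def2-TZVP//B3LYP-D3(BJ)/def2-SVP in the gas phase for the bromo member, 18.3 kcal/mol, is higher than that for the methoxymethyl member, 15.7 kcal/mol. A second pair brings in two of the carbon-bound groups: the barrier in electronic energy above the separated molecules at ωB97M-V/def2-TZVP//B3LYP-D3(BJ)/def2-SVP in the gas phase for the ethyl member, 17.1 kcal/mol, is higher than that for the hydroxymethyl member, 14.0 kcal/mol. For the groups bound through oxygen and sulfur, the barrier in electronic energy above the separated molecules at ωB97M-V/def2-TZVP//B3LYP-D3(BJ)/def2-SVP in the gas phase for the methoxy member, 15.8 kcal/mol, is lower than that for the methylthio member, 17.5 kcal/mol. Over all six, the calculation finds a range of 4.3 kcal/mol between the lowest and the highest value of the barrier in electronic energy above the separated molecules at ωB97M-V/def2-TZVP//B3LYP-D3(BJ)/def2-SVP in the gas phase in the series.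

A sceptic now wants a quantity to hold beside these climbs, one at a time, beginning with the geometry of the saddle point. Among the carbon-bound groups, the optimised structures have C3-C1 measuring 2.23 Å at the transition state of the methoxymethyl member, C3-C1 measuring 2.24 Å at the transition state of the ethyl member and C3-C1 measuring 2.20 Å at the transition state of the hydroxymethyl member. With oxygen, sulfur and bromine on C2, they have C3-C1 measuring 2.23 Å at the transition state of the methoxy member, C3-C1 measuring 2.19 Å at the transition state of the methylthio member and C3-C1 measuring 2.27 Å at the transition state of the bromo member. Does the C3-C1 distance at the transition state go along with the barrier here? Among the six members, in four of the six pairs that differ in both, the lower barrier in electronic energy above the separated molecules at ωB97M-V/def2-TZVP//B3LYP-D3(BJ)/def2-SVP in the gas phase goes with the shorter C3-C1 distance at the transition state, in the other two with the longer: the two do not go one way together; in six further pairs the barrier differs though that distance does not.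

Now the reaction energies. Among the carbon-bound groups, the calculation has a reaction energy for the methoxymethyl member of -82.9 kcal/mol in electronic energy between the separate, relaxed molecules of the two sides at ωB97M-V/def2-TZVP//B3LYP-D3(BJ)/def2-SVP in the gas phase. Beside it stands a reaction energy for the ethyl member of -82.7 kcal/mol in electronic energy between the separate, relaxed molecules of the two sides at ωB97M-V/def2-TZVP//B3LYP-D3(BJ)/def2-SVP in the gas phase. Then comes a reaction energy for the hydroxymethyl member of -82.4 kcal/mol in electronic energy between the separate, relaxed molecules of the two sides at ωB97M-V/def2-TZVP//B3LYP-D3(BJ)/def2-SVP in the gas phase. With oxygen on C2, the computed value is a reaction energy for the methoxy member of -92.9 kcal/mol in electronic energy between the separate, relaxed molecules of the two sides at ωB97M-V/def2-TZVP//B3LYP-D3(BJ)/def2-SVP in the gas phase. With sulfur on C2, it is a reaction energy for the methylthio member of -81.7 kcal/mol in electronic energy between the separate, relaxed molecules of the two sides at ωB97M-V/def2-TZVP//B3LYP-D3(BJ)/def2-SVP in the gas phase. With bromine on C2, it is a reaction energy for the bromo member of -85.2 kcal/mol in electronic energy between the separate, relaxed molecules of the two sides at ωB97M-V/def2-TZVP//B3LYP-D3(BJ)/def2-SVP in the gas phase. Does the reaction energy go along with the barrier here? Among the six members, in four of the eight pairs that differ in both, the lower barrier in electronic energy above the separated molecules at ωB97M-V/def2-TZVP//B3LYP-D3(BJ)/def2-SVP in the gas phase goes with the lower reaction energy between the separate, relaxed molecules of the two sides, in the other four with the higher: the two do not go one way together; in four further pairs the barrier differs though the reaction energy does not.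

The remaining question concerns the bonds themselves, and bond orders are Wiberg bond orders in the IAO basis, at B3LYP-D3(BJ)/def2-SVP. Where on the path does the saddle point stand? The transition state is early in all six members. Which of the two new bonds has come further? That has to be asked member by member. At the transition state of the bromo member, C3-C1 and O9-C2 are about equally far along, and at the transition state of the ethyl member, C3-C1 and O9-C2 are about equally far along. How even is the change across the members? The carbon-bound groups have a synchronicity of 0.87 at the transition state of the methoxymethyl member, a synchronicity of 0.88 at the transition state of the ethyl member and a synchronicity of 0.81 at the transition state of the hydroxymethyl member. With oxygen, sulfur and bromine on C2, the calculation has a synchronicity of 0.76 at the transition state of the methoxy member, a synchronicity of 0.74 at the transition state of the methylthio member and a synchronicity of 0.90 at the transition state of the bromo member. The separate bonds can be read for the sulfur case: C3-C1 has covered 23% of the way to its product bond order at the transition state of the methylthio member, and O9-C2 has covered 14% of the way to its product bond order. The oxygen case reads in the same terms: C3-C1 has covered 21% of the way to its product bond order at the transition state of the methoxy member, and O9-C2 has covered 13% of the way to its product bond order.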